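`C[C:8](=O)[N+:9](C)([O-:7])[CH:3](C)C`

C3-O7 is the bond to be made and C3-N9 the bond to be broken in `C[C:8](=O)[N+:9](C)([O-:7])[CH:3](C)C>>C[C:8](=O)[N:9](C)[O:7][CH:3](C)C`. A carbon-oxygen bond forms and a carbon-nitrogen bond breaks: this pattern the step shares with the other members of its class, steps that start from one molecule, all from a public data set, all recomputed at one level. The class takes in which changing bonds share an atom and leaves out all else in a structure; in size the members go up to 10 non-hydrogen atoms. The reactant is an amine oxide with an acetyl group on nitrogen. Its nitrogen, N9, carries a formal positive charge and four substituents: the oxide oxygen O7, which carries the formal negative charge; the carbonyl carbon C8 of the acetyl group; a methyl group; and the isopropyl carbon C3. C3 is a secondary carbon, bonded to two methyl groups and one hydrogen besides N9. O7 has N9 as its only bonded neighbour, and C3 is bonded to that same nitrogen, so the two ends of the new bond are linked through N9. Both changing bonds meet at C3. In the product, an amide with an isopropoxy group on nitrogen, C3 bears O7, O7 is an uncharged bridge between C3 and N9, and N9 is an uncharged nitrogen with three substituents: C8, O7 and the methyl group. The two barriers told here count from the minimum at the reactant end of the path; in this class one molecule passes through the saddle point; all at B3LYP-D3(BJ)/def2-SVP in the gas phase, the geometries and harmonic frequencies too. Vibrations keep half a quantum each even at absolute zero: the zero-point energy; its change on the way to the saddle point goes into the barrier. The electronic barrier of this step, 47.9 kcal/mol, becomes 46.1 kcal/mol with zero-point energy: the correction amounts to -1.8 kcal/mol. 137 steps counted for the class: a median correction of -2.1 kcal/mol, four in five between -2.7 kcal/mol and -0.9 kcal/mol; this step's correction lies inside that range. For a further step of the class: its electronic barrier less 2.1 kcal/mol, margin 1.2 kcal/mol: enough in at least four of five counted steps. Here: 47.9 kcal/mol less 2.1 kcal/mol leaves 45.8 kcal/mol, against 46.1 kcal/mol computed: 0.3 kcal/mol apart, inside the margin.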